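`[CH:6]#[N+:5][O-:2].C=CC(=O)[CH:9]=[CH2:8]`

Two bonds have to be made: C6-C8 forms and O2-C9 forms. Nothing is marked as breaking. The partners are `[CH:6]#[N+:5][O-:2]` and `C=CC(=O)[CH:9]=[CH2:8]`, and the ring compound that comes out is `C=CC(=O)[C@H:9]1[O:2][N:5]=[CH:6][CH2:8]1`. In the drawn structures C6-N5 goes from a triple bond to a double bond, and C8-C9 drops to a single bond. At the saddle point the reacting atoms O2, N5, C6, C8 and C9 form a ring of five atoms, and the ketone's carbonyl group is s-cis to the reacting C8-C9 double bond. The second vinyl group of the ketone stays as drawn on both sides.

What has to be known before any barrier can be quoted? From where it is counted, in which kind of energy, and at which level the structures were optimised. Here barriers are counted from the separated molecules; unless something else is named they are given in electronic energy, in the gas phase, at B3LYP-D3(BJ)/def2-SVP.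

How high is the saddle point at the geometry's own level? The optimised structures yield a barrier in electronic energy above the separated molecules at B3LYP-D3(BJ)/def2-SVP in the gas phase that comes to 5.4 kcal/mol. And what does ring closure return? The calculation finds a reaction energy of -42.5 kcal/mol in electronic energy between the separate, relaxed molecules of the two sides at B3LYP-D3(BJ)/def2-SVP in the gas phase.

How does that barrier depend on the dispersion term? With the term left out there is a barrier in electronic energy above the separated molecules at B3LYP/def2-SVP//B3LYP-D3(BJ)/def2-SVP in the gas phase that comes to 10.5 kcal/mol. Stated as a shift, at B3LYP-D3(BJ)/def2-SVP, in electronic energy, the D3(BJ) dispersion term lowers the barrier, counted from the separated molecules, by 5.1 kcal/mol.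

What does the other basis set with this functional say? A single point has a barrier in electronic energy above the separated molecules at B3LYP/6-31G(d)//B3LYP-D3(BJ)/def2-SVP in the gas phase that comes to 9.0 kcal/mol. Against the geometry's own level, in electronic energy in the gas phase, the change from B3LYP-D3(BJ)/def2-SVP to B3LYP/6-31G(d)//B3LYP-D3(BJ)/def2-SVP raises the barrier, counted from the separated molecules, by 3.6 kcal/mol.

Next come the two levels that share another functional. One of them carries a barrier in electronic energy above the separated molecules at ωB97X-D/6-311+G(d,p)//B3LYP-D3(BJ)/def2-SVP in the gas phase that comes to 10.3 kcal/mol, and in electronic energy in the gas phase, the change from B3LYP-D3(BJ)/def2-SVP to ωB97X-D/6-311+G(d,p)//B3LYP-D3(BJ)/def2-SVP raises the barrier, counted from the separated molecules, by 4.9 kcal/mol. Its sibling comes with a barrier in electronic energy above the separated molecules at ωB97X-D/def2-TZVP//B3LYP-D3(BJ)/def2-SVP in the gas phase that comes to 11.5 kcal/mol, and in electronic energy in the gas phase, the change from B3LYP-D3(BJ)/def2-SVP to ωB97X-D/def2-TZVP//B3LYP-D3(BJ)/def2-SVP raises the barrier, counted from the separated molecules, by 6.1 kcal/mol.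

One level remains to be asked. It returns a barrier in electronic energy above the separated molecules at M06-2X/def2-TZVP//B3LYP-D3(BJ)/def2-SVP in the gas phase that comes to 11.9 kcal/mol. For the reaction energy it has a reaction energy of -46.3 kcal/mol in electronic energy between the separate, relaxed molecules of the two sides at M06-2X/def2-TZVP//B3LYP-D3(BJ)/def2-SVP in the gas phase. As for the shift, in electronic energy in the gas phase, the change from B3LYP-D3(BJ)/def2-SVP to M06-2X/def2-TZVP//B3LYP-D3(BJ)/def2-SVP raises the barrier, counted from the separated molecules, by 6.5 kcal/mol.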